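`C[C:4](C)=[CH2:9].Fc1cc(F)cc([C:8](=[O:6])[O:3][OH:7])c1`

Let us start with what is drawn on the board. C4 carries two methyl groups, and C9 is a bare methylene end; these two carbons share the double bond. In the other molecule, O7 carries H7 and is bonded to O3, O3 is bonded to C8, and C8 also holds the carbonyl oxygen O6 and a benzene ring with two fluorines. The whole step reads `C[C:4](C)=[CH2:9].Fc1cc(F)cc([C:8](=[O:6])[O:3][OH:7])c1>>C[C:4]1(C)[CH2:9][O:7]1.Fc1cc(F)cc([C:8]([OH:6])=[O:3])c1`. The step drawn here, read from left to right, is an epoxidation of an alkene by a peracid (the Prilezhaev reaction). Reading across the arrow, we see three bonds form, C9-O7, C4-O7 and H7-O6, and two bonds break, O7-H7 and O7-O3. How high is the saddle point between these two sides? In which kind of energy do we quote it? And from what zero do we count?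

We fix a convention for the board: unless something else is named, barriers are counted from the separated molecules and given in electronic energy, in the gas phase, at ωB97M-V/def2-TZVP//B3LYP-D3(BJ)/def2-SVP. For this step the calculation gives a barrier of 18.8 kcal/mol in electronic energy above the separated molecules at ωB97M-V/def2-TZVP//B3LYP-D3(BJ)/def2-SVP in the gas phase.

Now we go through the kinds of energy, one at a time. Zero-point energy is the vibrational energy that every molecule keeps even in its lowest vibrational state. With that term included, we write down a barrier of 18.6 kcal/mol in electronic energy with zero-point energy above the separated molecules at ωB97M-V/def2-TZVP//B3LYP-D3(BJ)/def2-SVP in the gas phase. Enthalpy comes next, with a barrier of 18.7 kcal/mol in enthalpy above the separated molecules at ωB97M-V/def2-TZVP//B3LYP-D3(BJ)/def2-SVP in the gas phase. What do we find on passing to free energy? The computed value is a barrier of 29.2 kcal/mol in free energy (harmonic, 1 atm) above the separated molecules at ωB97M-V/def2-TZVP//B3LYP-D3(BJ)/def2-SVP in the gas phase. Giving the low modes their own treatment, we arrive at a barrier of 30.8 kcal/mol in free energy (low modes after Grimme, 1 atm) above the separated molecules at ωB97M-V/def2-TZVP//B3LYP-D3(BJ)/def2-SVP in the gas phase. And what of the standard state? Here the board takes a barrier of 27.3 kcal/mol in free energy (harmonic, 1 M) above the separated molecules at ωB97M-V/def2-TZVP//B3LYP-D3(BJ)/def2-SVP in the gas phase, and beside it a barrier of 28.9 kcal/mol in free energy (low modes after Grimme, 1 M) above the separated molecules at ωB97M-V/def2-TZVP//B3LYP-D3(BJ)/def2-SVP in the gas phase.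

All of these count from the separated molecules. The two partners can also meet in a complex, and that gives us a second zero. From there the calculation has a barrier of 23.8 kcal/mol in electronic energy above the complex of the two partners at ωB97M-V/def2-TZVP//B3LYP-D3(BJ)/def2-SVP in the gas phase. In free energy, the same zero carries a barrier of 24.4 kcal/mol in free energy (harmonic, 1 M) above the complex of the two partners at ωB97M-V/def2-TZVP//B3LYP-D3(BJ)/def2-SVP in the gas phase.

How far apart do the two zeros lie at the level of the geometries? Counted from the complex of the two partners the barrier in electronic energy at B3LYP-D3(BJ)/def2-SVP in the gas phase is 7.1 kcal/mol higher than counted from the separated molecules. Keep basis-set superposition in mind: with a double-zeta basis, partners that sit close use each other's basis functions, so the complex and the saddle point both come out a few kcal/mol too low relative to the separated molecules.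

Where does the step lead? The path has a -58.3 kcal/mol reaction energy in electronic energy between the minima at the two ends of the path at B3LYP-D3(BJ)/def2-SVP in the gas phase. It also has a -58.1 kcal/mol reaction energy in electronic energy between the minima at the two ends of the path at ωB97M-V/def2-TZVP//B3LYP-D3(BJ)/def2-SVP in the gas phase.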